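Reading the drawing first, for later me. The first reactant, `O=C1CC[N+:3](=[CH2:2])[N-:5]1`, is a five-membered ring built from a carbonyl carbon, two methylene carbons and two adjacent nitrogens. N5 is drawn with a minus sign and is bonded to the carbonyl carbon on one side and to N3 on the other. N3 is drawn with a plus sign; it carries a ring methylene group and, outside the ring, a double bond to the methylene end C2. So the reacting atoms of this molecule are C2 and N5, the two ends of a three-atom stretch with N3 in the middle. The second reactant, `[CH2:6]=[CH2:8]`, offers two bare methylene ends, C6 and C8, joined by a double bond, with no substituent on either carbon.

Written out, the step is `O=C1CC[N+:3](=[CH2:2])[N-:5]1.[CH2:6]=[CH2:8]>>O=C1CC[N:3]2[CH2:2][CH2:6][CH2:8][N:5]12`. As drawn, from left to right, this step is a 1,3-dipolar cycloaddition of an azomethine imine to an alkene.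

Two bonds form, C2-C6 and N5-C8. C2-N3 drops to a single bond, and C6-C8 drops to a single bond. The product, `O=C1CC[N:3]2[CH2:2][CH2:6][CH2:8][N:5]12`, keeps the old ring with its carbonyl group on N5, and the new ring runs N3, C2, C6, C8, N5, with the two nitrogens shared by both rings.

The drawing leaves open the energy of all this and the place of the saddle point. Two conventions for what comes next. The level is B3LYP-D3(BJ)/def2-SVP in the gas phase, the energies are given in electronic energy and a barrier is counted from the complex of the two partners, unless something else is named. By bond order is meant the Wiberg bond order in the IAO basis.

Where does the transition state lie on the way from the two reactants to the new ring? The transition state comes at 45% of the stretch of the path in which the bonds change. And judged by the bond changes themselves, how far along is it? Judged by how far the bond changes have come at the transition state, 35% on average (under 40% early, over 60% late), the transition state is early; the per cent of the stretch says where it lies on the way, which is another measure. The path has a single stage.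

How high is that transition state above the complex of the two molecules? The climb comes out as a 10.6 kcal/mol barrier above the complex of the two partners, in electronic energy at B3LYP-D3(BJ)/def2-SVP in the gas phase. Beside it stands a 13.9 kcal/mol barrier above the complex of the two partners, in electronic energy at ωB97M-V/def2-TZVP//B3LYP-D3(BJ)/def2-SVP in the gas phase.

The atoms to watch now are C2 with C6 and N5 with C8. 50% of the way along the stretch of the path in which the bonds change, the electronic energy at B3LYP-D3(BJ)/def2-SVP in the gas phase lies 10.1 kcal/mol above the complex of the two partners; C2-C6 measures 2.08 Å (bond order 0.50), N5-C8 measures 2.23 Å (0.36).

Then the same atom pairs again, C2 with C6 and N5 with C8. 97% of the way along that stretch, the energy lies at -24.5 kcal/mol; C2-C6 measures 1.57 Å (bond order 0.97), N5-C8 measures 1.64 Å (0.88). The point at 97% of that stretch is not the path's end: its energy stands 13.4 kcal/mol above the minimum at the product end of the path. The calculation gives a reaction energy that comes to -37.9 kcal/mol between the minima at the two ends of the path, in electronic energy at B3LYP-D3(BJ)/def2-SVP in the gas phase.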